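`CC(C)C[C:9]([C:6]1=[C:3]([CH3:5])CCC1)=[O:2]>>CC(C)C/[C:9](=[C:6]1\CCC[C:3]1=[CH2:5])[OH:2]`

`Fc1cccc([C:9]([C:6]2=[C:3]([CH3:5])CCC2)=[O:2])c1>>Fc1cccc(/[C:9](=[C:6]2\CCC[C:3]2=[CH2:5])[OH:2])c1`

The two reactions drawn here belong to one class: read from left to right, each is a [1,5] sigmatropic shift of hydrogen from a methyl group, cis to the carbonyl group, to the oxygen of an enone or enal, giving a dienol.

Same in both reactions: a five-membered carbon ring with one double bond in it. That double bond runs between C3 and C6. C3 carries the methyl carbon C5, C6 carries the carbonyl carbon C9, and C9 is double-bonded to O2, so each reactant is a ketone whose carbonyl group hangs directly on the ring double bond. Note to self: keep C5 and O2 straight, they are the two ends of the shift. H5 is one of the three hydrogens on C5.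

Bonds, for both members: H5-C5 breaks and H5-O2 forms. In the same step, C5-C3 rises to a double bond, C3-C6 drops to a single bond, C6-C9 rises to a double bond, and C9-O2 drops to a single bond.

The one change is the group on C9. The isobutyl member has an isobutyl group there, attached through its methylene carbon. The 3-fluorophenyl member has a benzene ring bonded directly to C9, with the fluorine meta to the attachment carbon. Either way the group sits right on a reacting atom: C9 is in two of the bonds whose order changes, and it is the neighbour of O2, where H5 lands.

Products: two dienols. O2 ends up as a hydroxyl oxygen on C9, and the ring carries two exocyclic double bonds, one to C5 and one to C9.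

A gap is called only where it is larger than 1.0 kcal/mol; both media use one set of geometries, optimised in the gas phase; either member's barrier starts from the reactant at its lowest located minimum; every barrier below is an electronic energy at B3LYP-D3(BJ)/def2-SVP.

The isobutyl member's barrier stands at 30.0 kcal/mol and the 3-fluorophenyl member's at 28.1 kcal/mol in the gas phase: the two lie 1.9 kcal/mol apart, and the 3-fluorophenyl member has the lower barrier.

The barriers in a conductor-like polarizable continuum model of toluene are 30.5 kcal/mol for the isobutyl member and 28.8 kcal/mol for the 3-fluorophenyl member; the 3-fluorophenyl member's is the lower by 1.7 kcal/mol.

With the change of medium the isobutyl member's barrier moves by +0.5 kcal/mol and the 3-fluorophenyl member's by +0.7 kcal/mol; the 3-fluorophenyl member's barrier less the isobutyl member's makes a gap of -1.9 kcal/mol before the change and of -1.7 kcal/mol after, a move of 0.2 kcal/mol.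

Over 148 counted pairs, made of 120 reactions of this class, a barrier's move has a median size of 0.6 kcal/mol, a gap's move one of 0.1 kcal/mol, and eight of ten gaps move by no more than 0.2 kcal/mol; 54 of the pairs have a gap that is called in the gas phase: in the conductor-like model of toluene the order is kept in 48 of these, turned round in none and too close to call in 6; this pair is one of those counted.

For a further pair of this class, take the gap in the gas phase as the estimate of the gap in the conductor-like model of toluene, usually to within 0.2 kcal/mol; a barrier by itself moves by 0.6 kcal/mol in the median, at least twice as far as a gap (0.1 kcal/mol); the 0.2 kcal/mol comes from the spread of the gaps' moves and says nothing of the error of the continuum model.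

The gap of this pair moves by 0.2 kcal/mol, which lies within the 0.2 kcal/mol that covers eight cases of ten; the pair's order holds: the 3-fluorophenyl member has the lower barrier in the gas phase and in the conductor-like model of toluene.

How often such an estimate holds was counted on some computed cases of the class; for further cases it may hold less often.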